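I start with what the forecaster could see. It had the two drawn molecules, the product, the bonds that change, the level and the medium. It had no number of any calculation. I take the same view for a moment. The reaction is `CC[C:5]#[N+:8][O-:3].CN(C)/[CH:7]=[CH:6]/C#N>>CC[C:5]1=[N:8][O:3][C@H:6](C#N)[C@H:7]1N(C)C`. To fix the names, partner A is `CC[C:5]#[N+:8][O-:3]`, which bears O3, C5 and N8, and partner B is `CN(C)/[CH:7]=[CH:6]/C#N`, which bears C6 and C7. In partner A the atoms C5, N8 and O3 stand in a row, with an ethyl group on C5. In partner B, C7 carries the dimethylamino group and C6 carries the cyano group. C5-C7 forms and O3-C6 forms. The product is a ring of five atoms, `CCC1=NO[C@H](C#N)[C@H]1N(C)C`.

Now the forecast, step by step. The forecaster reasoned that the dimethylamino and cyano groups polarize the double bond of the alkene. It reasoned that C7 should be the electrophilic site. An unequal pair of new bonds was therefore expected. The forecaster pictured the carbon of the three-atom unit attacking while the oxygen hangs back. C5-C7 should then be the shorter contact at the saddle point, and O3-C6 was expected to be noticeably longer. The forecaster thought that additions of this kind run over low barriers. It argued that the orbitals of the two molecules should suit each other. It assumed that the binding of the complex would add something to the climb. The forecaster pictured forming bonds still long and an alkene only partly pyramidalized, so it guessed an early transition state.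

I turn to the calculation, geometry first. The reacting atoms close a ring of five atoms at the saddle point, with a single imaginary frequency of 478i cm-1. For the carbon-carbon contact the optimised structure has a C5-C7 distance of 2.04 Å at the transition state. The forecast of 2.10 Å for C5-C7 is 0.06 Å longer than the calculated value and counts as a hit. The carbon-oxygen contact comes next, and here I find an O3-C6 distance of 2.29 Å. On this second length, the forecast of 2.50 Å for O3-C6 is 0.21 Å longer than the calculated value.

How far have the bonds come? One convention before I answer: the charges are IAO charges and the bond orders are of Wiberg's kind, in the IAO basis, at B3LYP-D3(BJ)/def2-SVP. In these terms, C5-C7 stands at 41% of its change in bond order at the transition state, and O3-C6 stands at 26% of its change in bond order. As a mean, the two forming bonds have made 33% of their change in bond order on average. The place of the saddle point on the path: the blind forecast that the transition state would be early holds: the transition state is early.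

Last comes the height. I fix the convention once: energies are given in electronic energy at ωB97M-V/def2-TZVP//B3LYP-D3(BJ)/def2-SVP in the gas phase, unless something else is named, and a barrier is counted from the complex of the two partners. The end of the path lies at a -25.5 kcal/mol reaction energy in electronic energy between the minima at the two ends of the path at ωB97M-V/def2-TZVP//B3LYP-D3(BJ)/def2-SVP in the gas phase. For the climb the computed result is a 30.7 kcal/mol barrier in electronic energy above the complex of the two partners at ωB97M-V/def2-TZVP//B3LYP-D3(BJ)/def2-SVP in the gas phase. As to that height, the blind forecast of 14.0 kcal/mol for the barrier in electronic energy above the complex of the two partners at ωB97M-V/def2-TZVP//B3LYP-D3(BJ)/def2-SVP in the gas phase lies 16.7 kcal/mol under the calculated value.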